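The groups at the reacting atoms can be read from the drawing: `C[S@:8](=O)[O:9][CH2:3][C:2](c1ncco1)=[CH2:5]>>C[S:8](=O)([CH2:5][C:2](c1ncco1)=[CH2:3])=[O:9]`. The step drawn here, read from left to right, is a [2,3] rearrangement of an allyl sulfinate to an allyl sulfone. In the reactant, sulfur S8 bears a methyl group, an oxo oxygen and the oxygen O9, and it is drawn as a stereocentre. O9 links S8 to the methylene carbon C3. C3 is bonded to C2, and C2 carries an oxazole ring, attached through the ring carbon that lies between nitrogen and oxygen. C2 is also joined by a double bond to the terminal methylene carbon C5, the alkene end that faces the new bond to sulfur in the drawn product. Across the step, C5-S8 forms and C3-O9 breaks. C2-C3 rises to a double bond, C5-C2 drops to a single bond, and O9-S8 rises to a double bond. At the saddle point, S8, O9, C3, C2 and C5 form a ring of five atoms. In the product, S8 is bonded to C5 and has two oxo oxygens, and C3 is the new terminal methylene carbon. The two barriers told here count from the reactant at its lowest located minimum; in this class one molecule passes through the saddle point; all at B3LYP-D3(BJ)/def2-SVP in the gas phase, the geometries and harmonic frequencies too. No vibration is ever at rest; what all of them keep at absolute zero is the zero-point energy, and its change enters the barrier. -1.2 kcal/mol: that is the correction of this step, whose barrier is 34.9 kcal/mol in electronic energy and 33.7 kcal/mol with zero-point energy. Counted over 98 of the class's steps, the correction has a median of -1.2 kcal/mol; the middle four fifths reach from -1.5 kcal/mol to -0.9 kcal/mol; the step told here lies inside that range. Taking 1.2 kcal/mol off the electronic barrier of each of these steps gave the one with zero-point energy to within 0.3 kcal/mol in at least four cases in five: the margin to keep. Here: 34.9 kcal/mol less 1.2 kcal/mol leaves 33.7 kcal/mol, against 33.7 kcal/mol computed: 0.0 kcal/mol apart, inside the margin.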